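What does a first look meet? This step: `C[Se@:9](=[O:1])[C:2](C)(CC#N)[CH3:6]>>C[Se:9][OH:1].C[C:2](CC#N)=[CH2:6]`. The forecaster reasoned that O1 would reach over to C6 and pull H6 away as C2-Se9 let go. As drawn, from left to right, this step is a selenoxide syn elimination.

I read the drawing before anything else. Se9 carries a methyl group, O1 and C2. C2 carries C6, a second methyl group and a cyanomethyl group. H6 is bonded to C6. The bond H6-O1 forms. H6-C6 breaks and C2-Se9 breaks. C6-C2 rises to a double bond, and Se9-O1 drops to a single bond. That is the drawing. I commit to it and turn back to the forecaster.

The forecaster pictured one cyclic shift through a ring of five atoms: Se9, O1, H6, C6 and C2. The forecaster judged that the quaternary centre at C2 would weaken C2-Se9. It reasoned that this would lower the barrier. The forecaster expected the cyano group to have only a small influence. It thought that eliminations of this kind should run readily near room temperature. The forecaster concluded that these points would fix a figure for the barrier.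

The forecaster expected C2-Se9 to be clearly stretched and still unbroken at the transition state. It thought H6 would stand roughly midway between C6 and O1. It guessed a length for H6-O1 and a length for C2-Se9. The forecaster reasoned that the terminal alkene would leave the reaction only moderately exothermic. It reasoned that every bond change would be partial. The forecaster concluded that the transition state would be central.

Now the calculation. I take the hydrogen. On the carbon side I find H6-C6 at 1.10 Å at the reactant end of the path, and then H6-C6 at 1.30 Å at the transition state. The oxygen side has H6-O1 at 1.31 Å and H6-O1 at 0.97 Å at the product end of the path. The blind forecast of 1.35 Å for H6-O1 at the transition state was 0.04 Å too long, which counts as a hit.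

The selenium side is next. I find C2-Se9 at 2.06 Å at the reactant end of the path and C2-Se9 at 2.54 Å at the transition state. The forecast of 2.35 Å for C2-Se9 was 0.19 Å too short.

How far has each bond come? By bond order is meant the Wiberg bond order in the IAO basis, by charge the IAO charge, at B3LYP-D3(BJ)/def2-SVP. I write down H6-O1 with a bond order of 0.38 at the transition state, H6-C6 with a bond order of 0.52 and C2-Se9 with a bond order of 0.41. Beside them stand C6-C2 with a bond order of 1.30 and Se9-O1 with a bond order of 1.09. On average the three forming and breaking bonds stand at 46% of their change in bond order, and I note a synchronicity of 0.98 at the transition state. The blind forecast that the transition state would be central holds: this is a central transition state. The path has a single stage. Along the path H6-C6 and H6-O1 change together.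

Now the charges. I note a charge of 1.07 e on Se9 at the reactant end of the path and a charge of 0.70 e on Se9 at the transition state. For oxygen I note a charge of -0.87 e on O1 at the reactant end of the path and a charge of -0.72 e on O1 at the transition state.

Now the energy, the last thing I need. Unless something else is named, an energy here is an enthalpy at ωB97M-V/def2-TZVP on geometries from B3LYP-D3(BJ)/def2-SVP in the gas phase and a barrier is counted from the reactant at its lowest located minimum. The balance of the step is a 1.4 kcal/mol reaction energy between the separate, relaxed molecules of the two sides, in enthalpy at ωB97M-V/def2-TZVP//B3LYP-D3(BJ)/def2-SVP in the gas phase. How high is the climb? With the saddle point and the minima on both sides kept as optimised at B3LYP-D3(BJ)/def2-SVP, the barrier in enthalpy above the reactant at its lowest located minimum in the gas phase comes to 13.7 kcal/mol at B3LYP-D3(BJ)/def2-SVP, 15.9 kcal/mol at B3LYP/6-31G(d), 16.1 kcal/mol at B3LYP-D3(BJ)/def2-TZVP, 15.5 kcal/mol at PBE0-D3(BJ)/def2-SVP and 21.3 kcal/mol at ωB97M-V/def2-TZVP. The blind forecast of 20.0 kcal/mol for the barrier in enthalpy above the reactant at its lowest located minimum at ωB97M-V/def2-TZVP//B3LYP-D3(BJ)/def2-SVP in the gas phase was 1.3 kcal/mol too low, which counts as a hit.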